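In `CS[C:4](=[S:5])[O:8][c:9]1cccc(OC(C)=O)c1>>CS[C:4]([S:5][c:9]1cccc(OC(C)=O)c1)=[O:8]` the bond to be made is C9-S5 and the bond to be broken is C9-O8. The step drawn here, read from left to right, is a 1,3 shift of an aryl group from oxygen to sulfur in O-aryl thiono compounds. The reactant is a dithiocarbonate with a central carbon, C4. Three atoms are bonded to C4: S5 by a double bond, O8 by a single bond, and the sulfur of a methylthio group by a single bond. S5 is bonded to C4 alone and carries no formal charge. O8 is bonded to two carbons, C4 and C9. C9 belongs to a six-membered benzene ring and carries no hydrogen, while each of its two ring neighbours bears one. One ring carbon lies between C9 and the ring carbon that bears an acetate group, bonded through its ester oxygen. That group is meta to C9. S5 and O8 are neighbours on the same carbon, and the atoms C9, O8, C4 and S5 form a connected chain in the reactant, with C9 at one end and S5 at the other. The molecule is neutral on both sides of the arrow. The product is itself a dithiocarbonate, and what is new in it is the link from the ring to sulfur: S5 bears C4 and C9, and C4-S5 drops to a single bond. O8 bears C4 alone, and O8-C4 rises to a double bond. C4 is now a carbonyl carbon flanked by two sulfur atoms. On geometries from B3LYP-D3(BJ)/def2-SVP throughout: electronic energies in the gas phase, with barriers from the reactant at its lowest located minimum. From B3LYP-D3(BJ)/def2-SVP to ωB97M-V/def2-TZVP this step's barrier goes from 40.3 kcal/mol to 41.8 kcal/mol: by +1.5 kcal/mol. Computed alike, 253 steps of its class show a median move of +1.6 kcal/mol; between +1.0 kcal/mol and +2.2 kcal/mol fall eight of ten moves: this step lies inside that span. Take what B3LYP-D3(BJ)/def2-SVP gives for the barrier of a next step computed alike, add the class's median, and the result estimates the ωB97M-V/def2-TZVP barrier within an allowance of 0.6 kcal/mol: eight of ten or more of the counted steps lay inside. By themselves this step's two barriers differ by 1.5 kcal/mol; adding the median gives 41.9 kcal/mol and leaves 0.1 kcal/mol: within the allowance. This step is one of the 253 steps counted.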